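The bonds to be made in `[CH:4]#[N+:6][O-:8].[CH2:5]=[S:9]>>[CH:4]1=[N:6][O:8][CH2:5][S:9]1` are C4-S9 and O8-C5, and the bonds to be given up in part are C4-N6, which drops to a double bond, and S9-C5, which drops to a single bond. The molecule that carries C4 is the parent nitrile oxide: C4 bears one hydrogen and is triple-bonded to N6, N6 carries a formal positive charge, and the terminal O8, singly bonded to N6, carries a formal negative charge. Its partner is thioformaldehyde, in which C5 bears two hydrogens and is double-bonded to S9. Hydrogen is the only substituent on either carbon, and no other group stands on or next to the reacting atoms. What is new in the product is a neutral ring of five atoms, in which S9 links the two carbons, O8 stands between N6 and C5, and the formal charges on N6 and O8 have gone.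

A card (a summary in numbers, counted over reactions of one class) of this reaction's class rests on 34 reactions that we have computed ourselves; each is, as drawn, a 1,3-dipolar cycloaddition of a nitrile oxide to a thiocarbonyl group; they all pair a nitrile oxide with thioformaldehyde, a thioaldehyde whose thioformyl group stands on a saturated carbon or an aromatic ring, or a thioketone; they have 5 to 10 non-hydrogen atoms in all. A barrier counts from the separated molecules; all energies are electronic, at ωB97M-V/def2-TZVP//B3LYP-D3(BJ)/def2-SVP in the gas phase. Half of the card's barriers lie under 2.5 kcal/mol, half over it; the middle eight tenths reach from 0.9 kcal/mol to 5.2 kcal/mol. The card checks itself: one member is left out and estimated by the median of the rest, and so each in turn; the mean miss is 1.2 kcal/mol, and 79% of the members are met within two kcal/mol. For this reaction the estimate, the median of the other members, is 2.5 kcal/mol. This reaction's own calculation finds a barrier of 3.4 kcal/mol. This reaction's barrier falls inside the span of eight of ten of the card's barriers. The estimate stands 0.9 kcal/mol too low, which is smaller than the 1.2 kcal/mol that the card errs by on the mean. At the saddle point, eight of ten of the card's reactions show C4-S9 at 2.45 Å to 2.55 Å; estimate 2.49 Å, calculation 2.46 Å; eight of ten of the card's reactions show O8-C5 at 2.28 Å to 2.46 Å; estimate 2.36 Å, calculation 2.33 Å.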